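In `C[C:9]#[N+:4][CH2-:8].CN(C)C(=O)C[C:2]#[CH:6]>>CN(C)C(=O)C[C:2]1=[CH:6][CH2:8][N:4]=[C:9]1C`, a methyl group sits on C9 of the ylide, and a methylene group bearing a dimethylamide group sits on C2 of the alkyne. As drawn, from left to right, this step is a 1,3-dipolar cycloaddition of a nitrile ylide to an alkyne. The ylide is a chain of C9, N4 and C8: the carbon-nitrogen triple bond ends at C9, N4 carries the formal positive charge, and C8, a methylene end, carries the formal negative charge. The alkyne is terminal, with C2 as its internal carbon and C6 as the triply bonded carbon that bears one hydrogen. The product is one neutral molecule with a five-membered ring. Its ring runs through C2, C6, C8, N4 and C9 and closes back to C2. Two bonds are new on the product side. C9-C2 forms between the methyl-bearing carbon of the ylide and the internal alkyne carbon, and C8-C6 forms between the methylene end and the terminal alkyne carbon. As drawn, no bond breaks. C2-C6, a triple bond in the alkyne, is drawn as a double bond in the ring. The carbon-nitrogen triple bond of the ylide is also drawn as a double bond in the ring, and both formal charges are gone. The two reaction energies told here are taken between the separate, relaxed molecules of the two sides, as the product side's energy less the reactant side's; throughout this class two molecules become one; geometries, harmonic frequencies and energies are all computed at B3LYP-D3(BJ)/def2-SVP in the gas phase; 298.15 K, every species an ideal gas at 1 atm. This step has an electronic reaction energy of -95.0 kcal/mol; in free energy it stands at -74.9 kcal/mol: a correction of +20.1 kcal/mol. By itself the entropy term is +15.7 kcal/mol: of two molecules' translation and rotation only one molecule's is left in the product; the rest of the correction, +4.4 kcal/mol, is zero-point energy and thermal enthalpy. Taking every class together, over 22,021 computed steps in which two molecules become one, none larger than 28 non-hydrogen atoms, +18.1 kcal/mol is the median correction, and from +16.1 kcal/mol to +19.7 kcal/mol lie four in five; a step of an unknown class can go by this: add 18.1 kcal/mol to its electronic reaction energy, give or take 2.0 kcal/mol. That count is mostly of cycloadditions, though, and a whole class of any kind can lie outside its margin, often at about 15 kcal/mol. The 296 steps counted for this class have their median correction at +19.5 kcal/mol, and four in five of the corrections lie between +18.7 kcal/mol and +20.5 kcal/mol; this step's own correction lies inside that range. The reaction energy in free energy of a further step of this class is estimated by its electronic reaction energy plus 19.5 kcal/mol, the margin being 1.0 kcal/mol (how far that range reaches from its median); the margins told here describe the correction's spread, not the reaction energy's accuracy. Worked on this step, the rule by the count of molecules gives -76.9 kcal/mol; computed: -74.9 kcal/mol; 2.0 kcal/mol apart, inside the count's margin of 2.0 kcal/mol. By the class's rule the estimate is -95.0 kcal/mol plus 19.5 kcal/mol, or -75.5 kcal/mol: a gap of 0.6 kcal/mol to the computed -74.9 kcal/mol, inside that rule's margin of 1.0 kcal/mol; the nearer estimate is the class's.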